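`CC(C)/[CH:5]=[S+:7]/[O-:9].Clc1cccc([CH:6]=[CH2:1])c1`

This case is best opened at the substituents. In the sulfine, C5 carries an isopropyl group and one hydrogen, and it is doubly bonded to S7, which bears O9; the formal charges are drawn as positive on S7 and negative on O9. S7 has no carbon substituent other than C5. In the alkene, C6 carries a meta-chlorophenyl group and one hydrogen, while C1 is a bare methylene end. The step as drawn is `CC(C)/[CH:5]=[S+:7]/[O-:9].Clc1cccc([CH:6]=[CH2:1])c1>>CC(C)[C@@H:5]1[S:7][O:9][CH2:1][C@H:6]1c1cccc(Cl)c1`. As drawn, from left to right, this step is a 1,3-dipolar cycloaddition of a sulfine (a thiocarbonyl oxide) to an alkene.

Two bonds form: C5-C6 joins the carbon bearing the isopropyl group to the carbon bearing the aryl ring, and O9-C1 joins the oxygen to the methylene end. C5-S7 drops to a single bond, and C6-C1 drops to a single bond. The product as drawn is a saturated ring of five atoms, running C5, S7, O9, C1, C6 and back to C5, with no formal charges left on sulfur or oxygen. Its isopropyl group and its aryl ring stand on neighbouring ring carbons, C5 and C6, and both of those carbons are drawn as stereocentres, while the ring oxygen O9 has C1 as its carbon neighbour. What the drawing leaves open is the course of the path and the height of its barrier.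

For the numbers that follow, the level is B3LYP-D3(BJ)/def2-SVP in the gas phase and the energies are given in electronic energy, unless something else is named; a barrier is counted from the complex of the two partners. Likewise, by bond order is meant the Wiberg bond order in the IAO basis, by charge the IAO charge. The atoms to watch are C5 and C6 on one side and O9 and C1 on the other. 2% into the stretch of the path in which the bonds change, the electronic energy at B3LYP-D3(BJ)/def2-SVP in the gas phase stands at 9.1 kcal/mol above the complex of the two partners; C5-C6 is 2.77 Å long (bond order 0.04), O9-C1 is 2.55 Å long (0.07). Where does the transition state lie? The transition state comes at 49% of the stretch of the path in which the bonds change. Judged by how far the bond changes have come, the transition state is early. Along the path the bonds change in one stage.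

How high is the barrier? The calculation finds a barrier in electronic energy above the complex of the two partners at B3LYP-D3(BJ)/def2-SVP in the gas phase that comes to 18.8 kcal/mol. Right beside it stands a barrier in electronic energy above the complex of the two partners at ωB97M-V/def2-TZVP//B3LYP-D3(BJ)/def2-SVP in the gas phase that comes to 25.5 kcal/mol.

How long are C5-C6 and O9-C1 around the saddle point? 50% into the stretch of the path in which the bonds change, the electronic energy at B3LYP-D3(BJ)/def2-SVP in the gas phase stands at 18.8 kcal/mol above the complex of the two partners; C5-C6 is 2.31 Å long (bond order 0.34), O9-C1 is 1.99 Å long (0.43). At 50% of that stretch the path is not yet at its end: the energy there lies 49.6 kcal/mol above the minimum at the product end of the path. The step carries a reaction energy of -30.8 kcal/mol in electronic energy between the minima at the two ends of the path at B3LYP-D3(BJ)/def2-SVP in the gas phase. The transition state computed for this step is the exo one; the endo one lies lower in energy. Oxidised sulfur needs a larger basis than def2-SVP. This step's reaction energy is better taken from ωB97M-V/def2-TZVP, which on the same geometries gives -26.9 kcal/mol.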